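Student: How close can somebody come to the transition state of this cycloaddition from the drawings alone?

The forecaster could see the two drawn reactants, the drawn product and the list of bonds that change. It could see no energy, no length and no bond order from the calculation. To fix the names: partner A is `CO[c:8]1[cH:5][cH:9]o[cH:4]1`, which bears C4, C5, C8 and C9, and partner B is `C[CH:3]=[O:2]`, which bears O2 and C3. The whole step is `CO[c:8]1[cH:5][cH:9]o[cH:4]1.C[CH:3]=[O:2]>>CO[C:8]1=[CH:5][C@@H:9]2O[C@H:4]1[C@@H:3](C)[O:2]2`. Read from the drawings, the five-membered ring of partner A carries a methoxy group on C8, and its ring oxygen is flanked by C4 and C9. C4-C3 forms and C9-O2 forms. C8-C5 rises to a double bond. C3-O2 drops to a single bond. The product is bicyclic, with C9 bound to two oxygen atoms.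

Now the reasoning from the structures. The forecaster reasoned that the aldehyde carbon would be the electrophilic end of the carbonyl group. It thought that the methoxy group and the ring oxygen would push electron density toward the neighbouring ring carbon. The carbon-carbon contact was therefore expected to be the shorter of the two at the saddle point, and the carbon-oxygen contact was expected to be the longer one. On the energy, the forecaster argued that the ring would resist giving up its stabilisation, and it judged a simple aldehyde to be a weak partner. It also assumed that the bicyclic product would offer hardly any driving force. The forecaster concluded that the saddle point should lie about midway along the path, and that the methoxy group could ease the climb but should leave it demanding.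

Then to the computed saddle point, where the reacting atoms form a ring of six atoms in the exo arrangement. The optimised structure has C4-C3 at 1.84 Å at the transition state. For this carbon-carbon contact, the forecast of 2.05 Å for C4-C3 is 0.21 Å longer than the calculated value. The second new bond appears as C9-O2 at 2.08 Å. The forecast of 2.35 Å for C9-O2 is 0.27 Å longer than the calculated value.

How far have the two bonds come in terms of bonding? A word on terms is needed here: by bond order is meant the Wiberg bond order in the IAO basis, by charge the IAO charge, at B3LYP-D3(BJ)/def2-SVP. In these terms C4-C3 has made 64% of its change in bond order at the transition state, while C9-O2 has made 37% of its change in bond order. The calculation adds that on average the two forming bonds stand at 51% of their change in bond order. As to where the saddle point lies on the path, the blind forecast that the transition state would be central holds: this is a central transition state.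

What remains is the height of the climb. The convention comes once: energies are given in electronic energy at ωB97X-D/def2-TZVP//B3LYP-D3(BJ)/def2-SVP in the gas phase, unless something else is named, and a barrier is counted from the separated molecules. With the geometry method alone one obtains a barrier in electronic energy above the separated molecules at B3LYP-D3(BJ)/def2-SVP in the gas phase that comes to 19.4 kcal/mol. The calculation then gives a barrier in electronic energy above the separated molecules at ωB97X-D/def2-TZVP//B3LYP-D3(BJ)/def2-SVP in the gas phase that comes to 23.3 kcal/mol. Set against that number, the blind forecast of 26.0 kcal/mol for the barrier in electronic energy above the separated molecules at ωB97X-D/def2-TZVP//B3LYP-D3(BJ)/def2-SVP in the gas phase lies 2.7 kcal/mol over the calculated value.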